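Start with what sits at the reacting atoms as drawn: `[CH3:1][OH:7].C/[N:5]=[CH:3]/c1ccncc1>>[CH2:1]=[O:7].C[NH:5][CH2:3]c1ccncc1`.

As drawn, from left to right, this step is an uncatalysed transfer of two hydrogens from an alcohol to an imine.

What do you find on the left? One molecule is methanol, `[CH3:1][OH:7]`. Its carbon, C1, bears three hydrogens, H1 among them, and is joined to O7. O7 bears H7, so you have a hydroxyl group on a carbon with no other heavy atom attached.

And the partner? It is an imine, `C/[N:5]=[CH:3]/c1ccncc1`, with a double bond between C3 and N5. N5 bears a methyl group and has no hydrogen of its own. C3 bears one hydrogen and a pyridine ring. That ring has six atoms, and its nitrogen stands opposite the ring carbon joined to C3.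

Which bonds change? Look at the two hydrogens of methanol that move. H1 is bonded to C1 on the left and to C3 on the right: H1-C1 breaks and H1-C3 forms. H7 is bonded to O7 on the left and to N5 on the right: O7-H7 breaks and H7-N5 forms. So two bonds break and two bonds form, each of the four to a hydrogen. Between the heavy atoms, C1-O7 rises to a double bond and C3-N5 drops to a single bond.

What is new on the right? Formaldehyde, `C=O`, has a carbon-oxygen double bond, and the amine `C[NH:5][CH2:3]c1ccncc1` has a methylene group at C3 between the pyridine ring and an N-H group.

B3LYP-D3(BJ)/def2-SVP, gas phase, for energies, geometries and harmonic frequencies alike; in this class two molecules meet at the saddle point, and both barriers count from the separated molecules. Added here is the change in zero-point energy, the energy that a molecule's vibrations keep even at absolute zero. 21.0 kcal/mol in electronic energy, 19.6 kcal/mol with zero-point energy: a correction of -1.4 kcal/mol. 76 reactions of the class are counted: their median correction is -1.3 kcal/mol, and four of five run from -2.0 kcal/mol to -0.7 kcal/mol. What to try on a further reaction of the class: take off 1.3 kcal/mol, allow a margin of 0.7 kcal/mol; at least four cases in five stayed inside that. Here: 19.7 kcal/mol with the median correction, 19.6 kcal/mol by the calculation: 0.1 kcal/mol apart, inside the margin.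

How often such an estimate holds was counted on some computed cases of the class; for further cases it may hold less often.

B3LYP-D3(BJ)/def2-SVP puts this step's electronic barrier too low: on the same geometries ωB97M-V/def2-TZVP gives 31.5 kcal/mol.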